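`CC(C)O[C:2]1=[C:9](Cl)[C:1](=[O:4])[C:10](=[O:8])[N:7]1C>>CC(C)O/[C:2]([C:9](Cl)=[C:1]=[O:4])=[N:7]\C.[C-:10]#[O+:8]`

`C[N:7]1[C:10](=[O:8])[C:1](=O)[C:9](Cl)=[C:2]1c1c(F)c(F)c(F)c(F)c1F>>C/[N:7]=[C:2](\c1c(F)c(F)c(F)c(F)c1F)[C:9](Cl)=[C:1]=O.[C-:10]#[O+:8]`

Each of the two reactions drawn here, read from left to right, is a loss of carbon monoxide from a pyrrole-2,3-dione to an imidoylketene.

The one change between the two structures lies on C2: the isopropoxy member carries an isopropoxy group there, joined through its oxygen, and the pentafluorophenyl member a pentafluorophenyl ring, joined through one of its carbons. Everything else is shared. Each reactant is a five-membered ring of one nitrogen and four carbons, with two neighbouring carbonyl groups, a carbon-carbon double bond, a chlorine on that double bond and a methyl group on the nitrogen. Round the ring by labels, N7 is bonded to C10, which bears O8; C10 to C1, which bears the other carbonyl oxygen; C1 to C9, which bears the chlorine; C9 to C2; and C2 back to N7. In both members two bonds break, N7-C10 and C10-C1, and C10 leaves with O8 as carbon monoxide. The ring is opened by this. In the remaining chain, N7-C2 rises to a double bond, C9-C2 drops to a single bond and C1-C9 rises to a double bond; in the departing carbon monoxide, C10-O8 rises to a triple bond. The changed group stands on C2, an end of neither breaking bond and the neighbour of N7, which is an end of N7-C10. The products are carbon monoxide and an open-chain imidoylketene, in which C2 keeps its group, N7 its methyl group and C9 its chlorine, with C9 and C1 now part of the ketene unit.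

The level and the medium stay the same throughout: B3LYP-D3(BJ)/def2-SVP, in the gas phase; the two barriers have the same kind of zero: the reactant at its lowest located minimum; the geometries come from B3LYP-D3(BJ)/def2-SVP for both kinds of energy, the harmonic frequencies from the same level; at 1.0 kcal/mol or less a gap counts as too close to call; the free energies are for 298.15 K, each molecule taken as an ideal gas at 1 atm.

In electronic energy the barrier is 50.2 kcal/mol for the isopropoxy member and 48.2 kcal/mol for the pentafluorophenyl member, a gap of 2.0 kcal/mol with the pentafluorophenyl member as the lower.

For the isopropoxy member the barrier in free energy is 45.3 kcal/mol, for the pentafluorophenyl member it is 43.1 kcal/mol, a gap of 2.2 kcal/mol with the pentafluorophenyl member as the lower.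

With the change of the kind of energy the isopropoxy member's barrier moves by -4.9 kcal/mol and the pentafluorophenyl member's by -5.1 kcal/mol: the gap (the pentafluorophenyl member's barrier less the isopropoxy member's) goes from -2.0 kcal/mol to -2.2 kcal/mol and so moves by 0.2 kcal/mol.

For the 218 pairs counted in this class, which 155 reactions make up, by size, the median move is 4.6 kcal/mol for a barrier and 0.3 kcal/mol for a gap, and eight gaps of ten move by 0.7 kcal/mol or less; where the gap is called in electronic energy, in 152 pairs, the order holds in free energy in 146, turns in none and is too close to call in 6; this pair is one of those counted.

Where a further pair of the class comes in, the gap in free energy is estimated as the gap in electronic energy, plus or minus 0.7 kcal/mol in eight cases of ten; against a gap's 0.3 kcal/mol, a barrier's own median move is 4.6 kcal/mol: twice as much or more; these numbers leave aside how near the harmonic treatment comes to the truth.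

This pair's own move of the gap, 0.2 kcal/mol, lies within the 0.7 kcal/mol that covers eight cases of ten; the pentafluorophenyl member has the lower barrier in electronic energy and in free energy alike: the order holds.

How often such an estimate holds was counted on some computed cases of the class; for further cases it may hold less often.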